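`CC(=O)[CH:2]=[N+:1]=[N-:3].CCC[C:8]#[N:9]`

The ring in which the bonds change has five atoms: C2, N1 and N3 come from one partner, C8 and N9 from the other. Drawn out, the reaction is `CC(=O)[CH:2]=[N+:1]=[N-:3].CCC[C:8]#[N:9]>>CCC[C:8]1=[N:9][N:3]=[N:1][C@H:2]1C(C)=O`. The step drawn here, read from left to right, is a 1,3-dipolar cycloaddition of a diazo compound to a nitrile.

Only the drawing is safe ground so far, so read it atom by atom. On the left, C2 carries a hydrogen and the acetyl group and is joined to N1, and N1 is joined to N3. C2 and N3 are the two ends of that three-atom chain. N1 bears a formal positive charge and N3 a formal negative one. In the other partner, C8 carries the propyl chain, and C8 and N9 are the two ends of a triple bond. On the right, all formal charges are gone and C2 is drawn as a stereocentre, with its hydrogen, the acetyl group, N1 and C8 around it.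

Two bonds form, C2-C8 and N3-N9, and each of them closes the same ring. C2-N1 drops to a single bond. C8-N9, a triple bond on the left, stands as a double bond on the right. That much anyone can check by counting.

A sceptic wants the terms settled before any number comes in. Unless something else is named, an energy here is an electronic energy at B3LYP-D3(BJ)/def2-SVP in the gas phase, and a barrier is counted from the complex of the two partners. By bond order is meant the Wiberg bond order in the IAO basis, by charge the IAO charge.

Now to the four atoms at the ends, C2 and C8, N3 and N9. How far apart do they stand on the climb? 24% into the stretch of the path in which the bonds change, the electronic energy at B3LYP-D3(BJ)/def2-SVP in the gas phase stands at 26.2 kcal/mol above the complex of the two partners; C2-C8 is 2.23 Å long (bond order 0.20), N3-N9 is 2.31 Å long (0.15).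

And the summit: where does the transition state lie? The transition state lies at 42% of the stretch of the path in which the bonds change. How high is that summit? Computed, the path has a barrier of 31.1 kcal/mol in electronic energy above the complex of the two partners at B3LYP-D3(BJ)/def2-SVP in the gas phase. Beside it stands a barrier of 33.1 kcal/mol in electronic energy above the complex of the two partners at ωB97M-V/def2-TZVP//B3LYP-D3(BJ)/def2-SVP in the gas phase.

Is this transition state early or late? Judged by how far the bond changes have come at the transition state, 39% on average (under 40% early, over 60% late), the transition state is early; the per cent of the stretch says where it lies on the way, which is another measure. Along the path the bonds change in one stage.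

C2 and N3 remain the atoms to watch, facing C8 and N9. What lengths and bond orders do C2-C8 and N3-N9 show past the summit? 74% into the stretch of the path in which the bonds change, the electronic energy at B3LYP-D3(BJ)/def2-SVP in the gas phase stands at 19.8 kcal/mol above the complex of the two partners; C2-C8 is 1.58 Å long (bond order 0.88), N3-N9 is 1.90 Å long (0.69).

Finished here? At 74% of that stretch the path is not yet at its end: the energy there lies 13.9 kcal/mol above the minimum at the product end of the path. The calculation gives a reaction energy in electronic energy between the minima at the two ends of the path at B3LYP-D3(BJ)/def2-SVP in the gas phase that comes to 5.9 kcal/mol.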